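In `F/[C:7]([CH3:2])=[CH:9]/[CH:5]=[O:6]>>F[C:7](=[CH2:2])/[CH:9]=[CH:5]\[OH:6]` one bond has to be made, H2-O6, and one has to be broken, H2-C2. The step drawn here, read from left to right, is a [1,5] sigmatropic shift of hydrogen from a methyl group, cis to the carbonyl group, to the oxygen of an enone or enal, giving a dienol. The reactant is an enal, a single uncharged molecule whose open chain of four carbon atoms runs from the methyl carbon C2 through C7 and C9 to the aldehyde carbon C5, with O6 as the carbonyl oxygen. The product is a dienol, also a single uncharged molecule, in which C2 is a methylene end and O6 is a hydroxyl oxygen bearing the former H2. C7-C9, the double bond of the enal, drops to a single bond, and C5-O6 drops to a single bond too. C2-C7 rises to a double bond, and C9-C5 rises to a double bond. C7 carries a fluorine atom, drawn trans to C5, which places C2 cis to C5 in the enal. C9 and C5 each bear one hydrogen atom. In the dienol, C7 and O6 are drawn cis across the new double bond C9-C5. A reaction energy here is the product side's energy less the reactant side's, taken between the reactant and the product, each at its lowest located minimum; the geometries, the harmonic frequencies and the energies all come from one level, B3LYP-D3(BJ)/def2-SVP in the gas phase; in this class one molecule becomes another; each species counts as an ideal gas at 1 atm, 298.15 K. This step's reaction energy is 8.9 kcal/mol in electronic energy and 9.9 kcal/mol in free energy: a correction of +1.0 kcal/mol. The number of molecules stays the same, so translation and nearly all rotation carry over: the entropy term alone comes to +0.5 kcal/mol; zero-point energy and thermal enthalpy make up the other +0.5 kcal/mol of the correction. Over all 14,077 computed steps in which one molecule becomes another, whatever their class, none larger than 26 non-hydrogen atoms, 0.0 kcal/mol is the median correction, and from -1.7 kcal/mol to +2.8 kcal/mol lie four in five; for any such step of a class not counted here the electronic reaction energy stands as the estimate; margin 2.8 kcal/mol. In this one class 153 steps are counted: median correction +1.3 kcal/mol, four fifths of them between +0.9 kcal/mol and +1.9 kcal/mol; the step told here stands inside that range. For a further step of the class: add 1.3 kcal/mol to its electronic reaction energy to obtain the one in free energy; margin 0.6 kcal/mol (how far that range reaches from its median); both margins are on the correction between the two kinds of energy, neither on the level's own error. Here the rule by the count of molecules leaves 8.9 kcal/mol as it stands, and the calculation gives 9.9 kcal/mol: a gap of 1.0 kcal/mol, inside that rule's margin of 2.8 kcal/mol. The class's rule, worked likewise: 8.9 kcal/mol plus 1.3 kcal/mol gives 10.2 kcal/mol, 0.3 kcal/mol from the computed 9.9 kcal/mol, inside the class's margin of 0.6 kcal/mol; on this step the class's rule is the closer of the two.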